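On seeing `[H]/[N:7]=[C:3]1\[O:8][CH2:9][O:4][CH2:2]1`, the forecaster thought of a five-membered ring that should fall into two fragments in a closed loop of electrons. The products are `[NH:7]1[C:3](=[O:8])[CH2:2]1`, a three-membered ring, and `[O:4]=[CH2:9]`.

Which bonds must change? The drawn structures settle that. N7-C2 forms and closes the small ring. C2-O4 breaks, and C9-O8 breaks as well. O4-C9 rises to a double bond, and so the two-atom fragment is set free. C3-O8 rises to a double bond, while N7-C3 drops to a single bond. The six reacting atoms form a ring at the transition state.

How high would the barrier be? The forecaster reasoned that N7 would have to reach C2 at a badly bent angle, since the ring being made has only three members. It reasoned that the new bond should bring scant stabilisation at the saddle point. The forecaster argued that the two bonds to oxygen are ordinary single bonds that would get no good push from a neutral nitrogen. A very demanding climb was therefore expected.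

Where on the path would the saddle point lie? The forecaster held that the product side would be costly to reach, so the transition state should look like the products. Both breaking bonds were expected to be long already. The forecaster pictured the displacement at C2 as the driving event, so C2-O4 should be the more stretched of the two, and the cleavage at C9 was expected to trail it.

What does the geometry of the saddle point look like? The calculation gives lengths of 1.98 Å for N7-C2 and 1.99 Å for C2-O4 and 2.28 Å for C9-O8 at the transition state. For reference, the ring starts with C2-O4 at 1.42 Å at the reactant end of the path and C9-O8 at 1.43 Å. Of the two breaking bonds, C2-O4 at the transition state, 1.99 Å, is shorter than C9-O8, 2.28 Å. The guess that C2-O4 would be the more stretched, with the cleavage at C9 trailing, did not hold.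

How far has each bond come? Here by bond order is meant the Wiberg bond order in the IAO basis, by charge the IAO charge, at B3LYP-D3(BJ)/def2-SVP. By that count, N7-C2 stands at 47% of its change in bond order at the transition state, and C2-O4 stands at 68% of its change in bond order. For the third bond, C9-O8 stands at 82% of its change in bond order. Over the whole set, the three forming and breaking bonds have made 66% of their change in bond order on average.

In what sequence do the bonds move? According to the calculation, along the path the bonds change in one stage. Within it, along the path C9-O8 changes before N7-C2, and along the path C9-O8 changes before C2-O4.

Which motion carries the system over the top? The saddle point has a single imaginary frequency of 547i cm-1. In that mode, C2-O4 makes up 57% of the stretching of the three forming and breaking bonds in the imaginary mode, whereas C9-O8 makes up 7% of the stretching of the three forming and breaking bonds in the imaginary mode.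

Does charge build up anywhere? The calculation finds O8 with a charge of -0.36 e at the reactant end of the path and O8 with a charge of -0.49 e at the transition state.

What does the climb cost? A convention is needed: energies are given in electronic energy at ωB97M-V/def2-TZVP//B3LYP-D3(BJ)/def2-SVP in the gas phase, unless something else is named, and a barrier is counted from the minimum at the reactant end of the path. The calculation gives a 67.3 kcal/mol barrier in electronic energy above the minimum at the reactant end of the path at ωB97M-V/def2-TZVP//B3LYP-D3(BJ)/def2-SVP in the gas phase. The step as a whole comes with a reaction energy of 39.8 kcal/mol in electronic energy between the minima at the two ends of the path at ωB97M-V/def2-TZVP//B3LYP-D3(BJ)/def2-SVP in the gas phase. How much depends on the functional? The calculation finds that on this one geometry the barrier in electronic energy above the minimum at the reactant end of the path in the gas phase comes to 63.3 kcal/mol at B3LYP-D3(BJ)/def2-SVP, 71.6 kcal/mol at M06-2X/def2-TZVP and 67.3 kcal/mol at ωB97M-V/def2-TZVP.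

What became of the guesses? On the height: the blind forecast of 58.0 kcal/mol for the barrier in electronic energy above the minimum at the reactant end of the path at ωB97M-V/def2-TZVP//B3LYP-D3(BJ)/def2-SVP in the gas phase came out 9.3 kcal/mol too low. On the place of the saddle point: the blind forecast that the transition state would be late holds: this is a late transition state. On the bond at C2: the blind forecast of 2.05 Å for C2-O4 at the transition state came out 0.06 Å too long, which counts as a hit. On the bond at C9: the forecast of 1.95 Å for C9-O8 came out 0.33 Å too short.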